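Question: how do `[H]/[N:9]=[CH:6]\N` and `C[C:5](N)=[O:4]` close to the ring of `CC1(N)ONC1N`, and what does this cost?

Begin with the drawn structures. In the amide, C5 carries a methyl group, an amino group and the doubly bonded O4. In the amidine, C6 carries a hydrogen, an amino group and the doubly bonded N9, which itself bears one hydrogen. To fix the names, partner A is `[H]/[N:9]=[CH:6]\N`, which bears C6 and N9, and partner B is `C[C:5](N)=[O:4]`, which bears O4 and C5. The product is a ring of four atoms, so two new bonds are needed: C5-C6 forms and O4-N9 forms. C5-O4 drops to a single bond, and C6-N9 drops to a single bond.

What would one expect from this alone? The forecaster reasoned that closing two double bonds face to face into so small a ring should be orbitally disfavoured. It reasoned that C5 and C6 should both be electrophilic, since the amino group on C6 would push density toward N9. O4 and N9 would both bring lone pairs, so the forecaster thought that neither new bond would pair a nucleophile with an electrophile. The barrier was therefore expected to lie above that of ordinary polar cycloadditions. For the geometry the forecaster pictured a compact arrangement. It reasoned that the two carbons could overlap free of lone-pair repulsion, so C5-C6 should be the further developed of the two contacts.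

Now the transition state, where the reacting atoms form a ring of four atoms. The optimised structure has C5-C6 at 1.81 Å and O4-N9 at 2.01 Å at the transition state. The forecast of 1.90 Å for C5-C6 is 0.09 Å longer than the calculated value and counts as a hit. On the heteroatom side, the forecast of 1.95 Å for O4-N9 is 0.06 Å shorter than the calculated value and counts as a hit.

How far has each bond come? For what follows, bond orders are Wiberg bond orders in the IAO basis and charges are IAO charges. In the calculation C5-C6 has covered 60% of the way to its product bond order at the transition state, and O4-N9 has covered 50% of the way to its product bond order. As to which of the two is further, the blind forecast that C5-C6 would be further along than O4-N9 at the transition state has the numbers leaning in its favour: they put C5-C6 ahead, though not by enough on every measure for a firm call. Between reactants and product, the saddle point is central, and the path has a single stage.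

How high is the climb? By convention, energies are given in electronic energy at B3LYP-D3(BJ)/def2-SVP in the gas phase, unless something else is named, and a barrier is counted from the separated molecules. The calculation finds a 92.2 kcal/mol barrier in electronic energy above the separated molecules at B3LYP-D3(BJ)/def2-SVP in the gas phase. The blind forecast of 47.0 kcal/mol for the barrier in electronic energy above the separated molecules at B3LYP-D3(BJ)/def2-SVP in the gas phase lies 45.2 kcal/mol under the calculated value.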